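The bonds to settle in `CC(C)O[C:2]1=[CH:7][CH2:9][N:6]=[N:4][C@H:3]1C>>CC(C)O/[C:2]([CH:7]=[CH2:9])=[CH:3]\C.[N:6]#[N:4]`: C9-N6 and C3-N4 break, and the drawing has no bond forming between atoms that started apart. The reactant is a neutral six-membered ring of four carbons and two nitrogens, with one carbon-carbon double bond and one nitrogen-nitrogen double bond in it. Read round by labels, C2 and C7 share the carbon-carbon double bond, C9 is a methylene between C7 and N6, N4 and N6 share the nitrogen-nitrogen double bond, and C3 stands between N4 and C2. C2 carries an isopropoxy group through its oxygen. C3 carries a methyl group and one hydrogen and is the ring's one stereocentre. C7 has one hydrogen. In the same step N4-N6 rises to a triple bond, and N4 and N6 leave as dinitrogen. C7-C2 drops to a single bond. C9-C7 and C2-C3 each rise to a double bond. What stays behind is an open-chain diene with C9 as a terminal methylene and the double bond at C3 drawn in the (Z) form. 48 reactions that we have computed ourselves make up a card (a summary in numbers, counted over reactions of one class) of this reaction's class: each is, as drawn, a retro-Diels-Alder loss of dinitrogen from a 3,6-dihydropyridazine to a diene; all of them start from a 3,6-dihydropyridazine with groups beside nitrogen and on the double bond; for each the path counted is the one that forms the new stereogenic double bond in the (Z) form. At ωB97M-V/def2-TZVP//B3LYP-D3(BJ)/def2-SVP in the gas phase, all energies are electronic; a barrier counts from the minimum at the reactant end of the path. Eight of ten barriers of the card lie between 11.0 kcal/mol and 16.7 kcal/mol; the median is 14.0 kcal/mol. As an estimate for a member left out, the median of the others has a mean absolute error of 2.1 kcal/mol; for 40% of the members it lies within two kcal/mol. Left out in its turn, this reaction is given 14.0 kcal/mol. The barrier that the calculation finds for this reaction is 14.0 kcal/mol. Held against the range that eight in ten of the card's barriers fill, this barrier lies inside it. The estimate meets the calculated barrier to the tenth; the card's mean error is 2.1 kcal/mol. The two breaking bonds go by length on the card: the shorter of each reaction with the shorter ones, the longer with the longer; at the saddle point, the shorter breaking bond (C9-N6 here) spans 1.71 Å to 1.84 Å over the card's middle eight tenths, is estimated at 1.80 Å and calculated at 1.80 Å; the longer breaking bond (C3-N4 here) spans 1.85 Å to 1.97 Å over the card's middle eight tenths, is estimated at 1.88 Å and calculated at 1.90 Å.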